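`C1CC1[C:7]#[N+:2][O-:8].C[C:6]#[CH:5]>>C[c:6]1[c:7](C2CC2)[n:2][o:8][cH:5]1`

`C1CC1[C:7]#[N+:2][O-:8].CO[C:6]#[CH:5]>>CO[c:6]1[c:7](C2CC2)[n:2][o:8][cH:5]1`

The two reactions drawn here belong to one class: read from left to right, each is a 1,3-dipolar cycloaddition of a nitrile oxide to an alkyne.

The methyl member and the methoxy member differ in one group, the one on C6 of the alkyne: a methyl group in the methyl member, and a methoxy group, bonded through its oxygen, in the methoxy member. The alkyne is propyne in the methyl member and methoxyethyne in the methoxy member. Its triple bond joins C6 to C5, the terminal carbon, which carries a hydrogen. Both members share the same nitrile oxide. There, a cyclopropyl ring sits on C7, C7 is triple-bonded to N2, which bears a formal positive charge, and N2 is bonded to O8, which bears a formal negative charge. In both reactions two bonds form: C7-C6 and O8-C5. No bond is drawn as broken. C7-N2 is triple in the nitrile oxide and double in the product, and C6-C5 is triple in the alkyne and double in the product. The varied group therefore sits directly on an atom that gains a bond, C6. Each product is an isoxazole, a five-membered ring of O8, N2, C7, C6 and C5, with the cyclopropyl ring on C7 and a hydrogen on C5.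

For either member a barrier is the height above the separated molecules; electronic energy and the gas phase apply to every barrier here; no lower barrier is named where the two lie within 1.0 kcal/mol; one set of geometries, from B3LYP-D3(BJ)/def2-SVP, serves both levels.

At M06-2X/def2-TZVP, the methyl member has a barrier of 19.3 kcal/mol and the methoxy member one of 18.2 kcal/mol; the gap is 1.1 kcal/mol, and the lower barrier is the methoxy member's.

At ωB97M-V/def2-TZVP the barrier is 16.3 kcal/mol for the methyl member and 15.0 kcal/mol for the methoxy member; the methoxy member's is the lower by 1.3 kcal/mol.

The barriers move by -3.0 kcal/mol for the methyl member and by -3.2 kcal/mol for the methoxy member between M06-2X/def2-TZVP and ωB97M-V/def2-TZVP; with its sign, as the methoxy member's barrier less the methyl member's, the gap reads -1.1 kcal/mol and then -1.3 kcal/mol: a move of 0.2 kcal/mol.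

Across 101 counted pairs of 82 reactions in this class, by size, the median move is 3.0 kcal/mol for a barrier and 0.1 kcal/mol for a gap, and eight gaps of ten move by 0.5 kcal/mol or less; where the gap is called at M06-2X/def2-TZVP, in 44 pairs, the order holds at ωB97M-V/def2-TZVP in 41, turns in none and is too close to call in 3; this pair is one of those counted.

As for a further pair of this class, carry the gap over from M06-2X/def2-TZVP to ωB97M-V/def2-TZVP unchanged and allow 0.5 kcal/mol, which covers eight cases of ten; the barriers themselves move at least twice as far: 3.0 kcal/mol in the median against 0.1 kcal/mol; the 0.5 kcal/mol comes from the spread of the gaps' moves and says nothing of the error of either level.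

Worked on this pair: a move of 0.2 kcal/mol, within the allowance of 0.5 kcal/mol; the methoxy member has the lower barrier at M06-2X/def2-TZVP and at ωB97M-V/def2-TZVP alike: the order holds.

How often such an estimate holds was counted on some computed cases of the class; for further cases it may hold less often.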